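Take the step `N/C=[C:5](N)/[CH:9]=[N:8]/O>>[H]/[C-:9]=[N+:8](O)/[C:5](N)=C/N`. As drawn, C5 carries an amino group and is doubly bonded to a carbon with a second amino group. Its neighbour C9 carries one hydrogen and is doubly bonded to N8, and N8 carries a hydroxyl group. On the right-hand side, N8 is bonded to C5, C9 and the hydroxyl group and bears a formal plus charge, while C9 keeps its hydrogen and bears a formal minus charge. C5-N8 forms and C5-C9 breaks, so C5 moves from C9 to N8.

The drawing gives no energy for that move. What has to be known? First, where the saddle point and the minima on both sides lie: these were optimised at B3LYP-D3(BJ)/def2-SVP in the gas phase. Every other level here is a single point on those structures. Two questions stay open. How high is the barrier at each level? And how far does each value stand from the one at the geometry's own level?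

The terms come before any value: barriers are counted from the minimum at the reactant end of the path; unless something else is named they are given in electronic energy, in the gas phase, at B3LYP-D3(BJ)/def2-SVP. The saddle point stands at an 83.8 kcal/mol barrier in electronic energy above the minimum at the reactant end of the path at B3LYP-D3(BJ)/def2-SVP in the gas phase. One level shares the basis set of the geometry's own level, and for it the calculation has an 84.2 kcal/mol barrier in electronic energy above the minimum at the reactant end of the path at B3LYP/def2-SVP//B3LYP-D3(BJ)/def2-SVP in the gas phase. What of the levels with a different functional and a different basis set? Next comes an 82.3 kcal/mol barrier in electronic energy above the minimum at the reactant end of the path at M06-2X/def2-TZVP//B3LYP-D3(BJ)/def2-SVP in the gas phase. The remaining level gives an 81.6 kcal/mol barrier in electronic energy above the minimum at the reactant end of the path at ωB97M-V/def2-TZVP//B3LYP-D3(BJ)/def2-SVP in the gas phase.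

The other end of the path needs the same scrutiny. How does the minimum with the formal charges on N8 and C9 stand against the reactant minimum? The geometry's own level has a reaction energy in electronic energy between the minima at the two ends of the path at B3LYP-D3(BJ)/def2-SVP in the gas phase that comes to 40.4 kcal/mol. The level with the shared basis set has a reaction energy in electronic energy between the minima at the two ends of the path at B3LYP/def2-SVP//B3LYP-D3(BJ)/def2-SVP in the gas phase that comes to 40.9 kcal/mol. Next comes a reaction energy in electronic energy between the minima at the two ends of the path at M06-2X/def2-TZVP//B3LYP-D3(BJ)/def2-SVP in the gas phase that comes to 40.8 kcal/mol. The remaining level gives a reaction energy in electronic energy between the minima at the two ends of the path at ωB97M-V/def2-TZVP//B3LYP-D3(BJ)/def2-SVP in the gas phase that comes to 39.9 kcal/mol.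

Now each difference, counted against the geometry's own level. What does the dispersion term do to this barrier? At B3LYP-D3(BJ)/def2-SVP, in electronic energy, the D3(BJ) dispersion term moves the barrier, counted from the minimum at the reactant end of the path, by 0.4 kcal/mol, which counts as about the same. How large is the shift at the next level? Going from B3LYP-D3(BJ)/def2-SVP to M06-2X/def2-TZVP//B3LYP-D3(BJ)/def2-SVP, in electronic energy in the gas phase, lowers the barrier, counted from the minimum at the reactant end of the path, by 1.6 kcal/mol. And at the remaining one? Going from B3LYP-D3(BJ)/def2-SVP to ωB97M-V/def2-TZVP//B3LYP-D3(BJ)/def2-SVP, in electronic energy in the gas phase, lowers the barrier, counted from the minimum at the reactant end of the path, by 2.2 kcal/mol.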